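Which groups sit on the reacting atoms of `C[c:8]1o[c:7](C)[cH:5][cH:9]1.C[C:1](C1CC1)=[S:2]>>C[C@@:8]12O[C@@:7](C)([CH:5]=[CH:9]1)[S:2][C@@:1]2(C)C1CC1`? You find a methyl group on C8 and another on C7, with the ring oxygen between those two carbons; C5 and C9 each carry a hydrogen; C1 carries a methyl and a cyclopropyl group, and S2 is joined to C1 alone. The step drawn here, read from left to right, is a hetero-Diels-Alder reaction of a diene with a thiocarbonyl compound. What is the diene here? It is the dimethylfuran, a five-membered ring in which C8-C9 and C5-C7 are drawn double and C9-C5 is drawn single. Its partner is a thioketone, with C1-S2 as the double bond. Which bonds change? Two bonds form: C8-C1 and C7-S2. C8-C9 drops to a single bond, C5-C7 drops to a single bond and C1-S2 drops to a single bond, while C9-C5 rises to a double bond. What is new in the product? C1 and S2 now link C8 to C7, and the oxygen bridges those same two carbons. C8 now bears C1 as its new neighbour, C7 bears S2, and S2 is a sulfur link between C1 and C7. Harmonic frequencies, geometries and energies all come from B3LYP-D3(BJ)/def2-SVP, gas phase; both barriers are heights above the separated molecules; throughout this class two molecules meet at the saddle point. At absolute zero the vibrations still hold energy, the zero-point energy; its change up to the saddle point corrects the electronic barrier. This step's barrier is 11.0 kcal/mol in electronic energy and 12.3 kcal/mol with zero-point energy: a correction of +1.3 kcal/mol. 148 of this class's steps give a median correction of +1.4 kcal/mol; their middle four fifths span +0.9 kcal/mol to +1.8 kcal/mol; the step told here lies inside that range. The class's lesson for a further step: electronic barrier plus 1.4 kcal/mol for the barrier with zero-point energy; a margin of 0.5 kcal/mol covered at least four in five counted steps. Here: 12.4 kcal/mol by the sum, 12.3 kcal/mol by the calculation: 0.1 kcal/mol apart, inside the margin.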